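Let us take today's case from the drawing alone, so look at `CC(C)(C)/[CH:5]=[O+:3]\[O-:8]` with me. What sits on the reacting atoms? C5 carries one hydrogen and a tert-butyl group, and it is drawn with a double bond to O3. O3 bears the formal positive charge and is bonded on its other side to O8, which bears the formal negative charge. So you have a chain of three atoms, C5, O3 and O8, with the two charges on neighbouring oxygens.

Now look at the product, `CC(C)(C)[CH:5]1[O:8][O:3]1`. The tert-butyl group and the hydrogen are still on C5, the formal charges are gone, and C5, O3 and O8 make up a three-membered ring. What has to happen to get there? O8 is already tied to O3, so the ring is made when the new bond C5-O8 forms. In the drawing, C5-O3 drops to a single bond. The bond between the two oxygens is drawn single on both sides, and we leave it alone.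

That leaves you with questions which the drawing cannot settle. How high is the climb? Where on the way does the top lie? How long is C5-O8 at the top, and how much of a bond is it there? Does the ring closure run in one go or with a pause?

Two conventions, and then we walk. On the energies: unless something else is named, an energy here is an electronic energy at B3LYP-D3(BJ)/def2-SVP in the gas phase, and a barrier is counted from the minimum at the reactant end of the path. On the bonds: by bond order is meant the Wiberg bond order in the IAO basis.

Start at the reactant end of the stretch and keep your eye on the gap between C5 and O8. In the calculation, at 2% of the stretch of the path in which the bonds change the electronic energy at B3LYP-D3(BJ)/def2-SVP in the gas phase is 24.5 kcal/mol above the minimum at the reactant end of the path, with C5-O8 at 2.02 Å (bond order 0.39).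

Where is the top, then? You find that the transition state lies at 5% of the stretch of the path in which the bonds change. And how does that place count? Judged by how far the bond changes have come, the transition state is early.

Move on along the path and look at the same pair of atoms again, with the energy beside them: at 23% of the stretch of the path in which the bonds change the electronic energy at B3LYP-D3(BJ)/def2-SVP in the gas phase is 21.9 kcal/mol above the minimum at the reactant end of the path, with C5-O8 at 1.92 Å (bond order 0.54).

How far along must you go for this bond to reach its midpoint? The computed bond orders say that C5-O8 is half changed at 36% of the stretch of the path in which the bonds change.

Is there a pause anywhere on the way to the ring? Here the path has a single stage.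

Last, the question you asked at the start: how high is the climb? For this ring closure the path's own answer is a barrier in electronic energy above the minimum at the reactant end of the path at B3LYP-D3(BJ)/def2-SVP in the gas phase that comes to 24.6 kcal/mol. On the same geometries, the second method yields a barrier in electronic energy above the minimum at the reactant end of the path at ωB97M-V/def2-TZVP//B3LYP-D3(BJ)/def2-SVP in the gas phase that comes to 21.3 kcal/mol.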